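Read as drawn, the step is `C1CCC(C[S:1][O:3][CH2:2][C:5]#[CH:9])C1>>C1CCC(C[S@:1]([CH:9]=[C:5]=[CH2:2])=[O:3])C1`. The step drawn here, read from left to right, is a [2,3]-sigmatropic rearrangement of a propargylic sulfenate to an allenyl sulfoxide.

In the reactant, S1 carries a cyclopentylmethyl group and O3, each by a single bond. The methylene carbon of that group links S1 to the ring. The ring is a cyclopentane of five carbons and bears nothing else. O3 is bonded to S1 and to C2, a methylene carbon with two hydrogens. C2 is joined by a single bond to C5, the internal carbon of a terminal alkyne, and the terminal carbon, C9, carries one hydrogen. Hydrogen is the sole substituent on C9, and C2 likewise bears only hydrogens beyond its bonds to O3 and C5. The cyclopentylmethyl group is the one carbon group on S1. The chain S1, O3, C2, C5, C9 holds every reacting atom, and at the saddle point these atoms form a ring of five atoms.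

Between the two structures, C9-S1 forms and C2-O3 breaks. C5-C2 rises to a double bond, O3-S1 rises to a double bond, and C9-C5, a triple bond in the reactant, is drawn as a double bond in the product. The product has an allene of C9, C5 and C2, attached to sulfur through C9, with C2 now a terminal methylene end. S1 now bears doubly bonded O3, C9 and the cyclopentylmethyl group, and it is drawn with a defined configuration.

Geometries from B3LYP-D3(BJ)/def2-SVP; on them electronic energies in the gas phase, barriers from the reactant at its lowest located minimum. The barrier of this step: 22.5 kcal/mol at B3LYP-D3(BJ)/def2-SVP; 16.6 kcal/mol at B3LYP-D3(BJ)/def2-TZVP; the move, -5.9 kcal/mol. For that change the class's median is -5.3 kcal/mol over 42 steps computed alike; eight of ten lie between -6.0 kcal/mol and -4.3 kcal/mol; this step lies inside that span. In eight of ten or more of these steps the class's median, added to the barrier at B3LYP-D3(BJ)/def2-SVP, gave the barrier at B3LYP-D3(BJ)/def2-TZVP to within 1.0 kcal/mol: on a next step of the class computed alike allow for that much. On this step itself 22.5 kcal/mol with the median added gives 17.2 kcal/mol, 0.6 kcal/mol from the 16.6 kcal/mol at B3LYP-D3(BJ)/def2-TZVP: within that allowance; with nothing added the two barriers lie 5.9 kcal/mol apart; this step is itself among the 42 steps counted.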